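`C/[C:6](CC#N)=[S+:7]\[O-:9].FC(F)(F)[C:4]#[C:8]C(F)(F)F>>C[C@@:6]1(CC#N)[S:7][O:9][C:8](C(F)(F)F)=[C:4]1C(F)(F)F`

`COC/[C:6](C)=[S+:7]/[O-:9].FC(F)(F)[C:4]#[C:8]C(F)(F)F>>COC[C@@:6]1(C)[S:7][O:9][C:8](C(F)(F)F)=[C:4]1C(F)(F)F`

Each of the two reactions drawn here, read from left to right, is a 1,3-dipolar cycloaddition of a sulfine (a thiocarbonyl oxide) to an alkyne.

One change separates the two: C6 of the sulfine carries a cyanomethyl group in the cyanomethyl member and a methoxymethyl group in the methoxymethyl member. The rest of the left-hand side is shared. C6 also bears a methyl group in both and is doubly bonded to S7, which holds a formal positive charge; S7 is joined to O9, which holds a formal negative charge. The partner is the same alkyne in both members: C4 and C8 are triply bonded, and each carries a trifluoromethyl group. Note to self, the mapping: C6-C4 forms and O9-C8 forms, one new bond at each end of the carbon-sulfur-oxygen unit. Nothing in the drawing breaks. C6-S7 drops to a single bond, and C4-C8 drops from triple to double. The varied group sits directly on C6, an atom that gains a bond: its methylene carbon is attached there, and the cyano or methoxy end hangs on that methylene carbon. Each product is a neutral five-membered ring closed through C6, S7, O9, C8 and C4. C6 is a ring carbon now, a stereocentre as drawn, still holding the methyl group and the varied group.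

The energies at both levels rest on the geometries optimised at B3LYP-D3(BJ)/def2-SVP; a barrier means, for both members, the height above the separated molecules; all barriers here are electronic energies in the gas phase; a gap is called only where it is larger than 1.0 kcal/mol.

At M06-2X/def2-TZVP, the cyanomethyl member has a barrier of 17.7 kcal/mol and the methoxymethyl member one of 15.8 kcal/mol; the gap is 1.9 kcal/mol, and the lower barrier is the methoxymethyl member's.

At ωB97M-V/def2-TZVP the barrier is 16.9 kcal/mol for the cyanomethyl member and 15.0 kcal/mol for the methoxymethyl member; the gap is 1.9 kcal/mol, and the lower barrier is the methoxymethyl member's.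

The cyanomethyl member's barrier moves by -0.8 kcal/mol from M06-2X/def2-TZVP to ωB97M-V/def2-TZVP, the methoxymethyl member's by -0.8 kcal/mol; the gap, the methoxymethyl member's barrier less the cyanomethyl member's, stays at -1.9 kcal/mol: unchanged to the tenth.

Among 566 counted pairs that 461 reactions of the class form, the median size of a barrier's move is 0.6 kcal/mol, that of a gap's move 0.2 kcal/mol; 0.5 kcal/mol or less is the move of eight gaps in ten; among the 259 pairs with a called gap at M06-2X/def2-TZVP the order is the same at ωB97M-V/def2-TZVP for 251, the other way round for none and too close to call for 8; the count takes in this pair too.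

Turning to a further pair of the class, carry the gap over from M06-2X/def2-TZVP to ωB97M-V/def2-TZVP unchanged and allow 0.5 kcal/mol, which covers eight cases of ten; a barrier by itself moves by 0.6 kcal/mol in the median, at least twice as far as a gap (0.2 kcal/mol); these numbers leave aside how near either level comes to the truth.

Here the gap moves by 0.0 kcal/mol, which is within the allowance of 0.5 kcal/mol; the order of the two holds, with the methoxymethyl member the lower at M06-2X/def2-TZVP as at ωB97M-V/def2-TZVP.

How often such an estimate holds was counted on some computed cases of the class; for further cases it may hold less often.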